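I start with the groups on the drawing: `FC(F)(F)[C:1]#[N+:5][O-:3].C[C:2](C)=[CH:6]C(=O)C(F)(F)F>>C[C:2]1(C)[O:3][N:5]=[C:1](C(F)(F)F)[C@@H:6]1C(=O)C(F)(F)F`. C1 carries a trifluoromethyl group and is bonded to N5, and N5 carries O3. C2 carries two methyl groups. C6 carries one hydrogen and a carbonyl group, and that carbonyl carbon bears a second trifluoromethyl group. As drawn, from left to right, this step is a 1,3-dipolar cycloaddition of a nitrile oxide to an alkene.

Now the bonds. C1-C6 forms. O3-C2 forms. That makes two new bonds, and they close a ring of five atoms: C2, O3, N5, C1 and C6. C6-C2 drops to a single bond. C1-N5 drops to a double bond.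

How high should the climb be? The forecaster reasoned that the trifluoromethyl group made the dipole strongly electron-poor. It reasoned that the trifluoromethyl ketone did the same to the alkene. The forecaster expected a mediocre frontier orbital match from that. It expected a barrier somewhat higher than for a plain nitrile oxide adding to a simple alkene. For the far end of the path, the forecaster reasoned that pi bonds would give way to two sigma bonds and a ring. It expected a strongly exothermic step. It expected the quaternary carbon and its neighbouring stereocentre in the ring to temper that slightly.

I need numbers now. I fix the convention: unless something else is named, an energy here is an electronic energy at ωB97M-V/def2-TZVP on geometries from B3LYP-D3(BJ)/def2-SVP in the gas phase and a barrier is counted from the separated molecules. The calculation gives an 11.8 kcal/mol barrier at ωB97M-V/def2-TZVP//B3LYP-D3(BJ)/def2-SVP in the gas phase, in electronic energy, above the separated molecules. The blind forecast of 14.0 kcal/mol for the barrier in electronic energy above the separated molecules at ωB97M-V/def2-TZVP//B3LYP-D3(BJ)/def2-SVP in the gas phase came out 2.2 kcal/mol too high.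

I commit to that barrier as my reference and walk through the kinds of energy. Zero-point energy comes in, and I get a 12.5 kcal/mol barrier at ωB97M-V/def2-TZVP//B3LYP-D3(BJ)/def2-SVP in the gas phase, in electronic energy with zero-point energy, above the separated molecules. Enthalpy is next, and I write down a 12.1 kcal/mol barrier at ωB97M-V/def2-TZVP//B3LYP-D3(BJ)/def2-SVP in the gas phase, in enthalpy, above the separated molecules. Now free energy: the step costs a 27.2 kcal/mol barrier at ωB97M-V/def2-TZVP//B3LYP-D3(BJ)/def2-SVP in the gas phase, in free energy (harmonic, 1 atm), above the separated molecules.

I turn to the soft vibrations. The treatment of low modes after Grimme gives each vibration an entropy between that of a harmonic oscillator and that of a free rotor, closer to the rotor the softer the vibration, while zero-point energy and enthalpy stay harmonic. That treatment leaves me with a 27.2 kcal/mol barrier at ωB97M-V/def2-TZVP//B3LYP-D3(BJ)/def2-SVP in the gas phase, in free energy (low modes after Grimme, 1 atm), above the separated molecules. The standard state is the last thing I change. I arrive at a 25.3 kcal/mol barrier at ωB97M-V/def2-TZVP//B3LYP-D3(BJ)/def2-SVP in the gas phase, in free energy (harmonic, 1 M), above the separated molecules. With the low modes treated after Grimme, I land on a 25.3 kcal/mol barrier at ωB97M-V/def2-TZVP//B3LYP-D3(BJ)/def2-SVP in the gas phase, in free energy (low modes after Grimme, 1 M), above the separated molecules.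

Next I keep the structures and swap the method. Level after level on the same structures (the saddle point and the minima on both sides, from B3LYP-D3(BJ)/def2-SVP), the barrier in electronic energy above the separated molecules in the gas phase reads 6.7 kcal/mol at B3LYP-D3(BJ)/def2-SVP, 11.4 kcal/mol at B3LYP-D3(BJ)/def2-TZVP, 15.0 kcal/mol at M06-2X/def2-TZVP and 11.8 kcal/mol at ωB97M-V/def2-TZVP. I take the basis set alone: in electronic energy in the gas phase, the change from B3LYP-D3(BJ)/def2-SVP to B3LYP-D3(BJ)/def2-TZVP//B3LYP-D3(BJ)/def2-SVP raises the barrier, counted from the separated molecules, by 4.7 kcal/mol. Then I take the other functional: in electronic energy in the gas phase, the change from B3LYP-D3(BJ)/def2-SVP to M06-2X/def2-TZVP//B3LYP-D3(BJ)/def2-SVP raises the barrier, counted from the separated molecules, by 8.3 kcal/mol.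

Where does the step lead? The path ends with a -46.2 kcal/mol reaction energy at ωB97M-V/def2-TZVP//B3LYP-D3(BJ)/def2-SVP in the gas phase, in electronic energy, between the minima at the two ends of the path. The geometry's own level has a -36.1 kcal/mol reaction energy at B3LYP-D3(BJ)/def2-SVP in the gas phase, in electronic energy, between the minima at the two ends of the path. I note a -51.6 kcal/mol reaction energy at ωB97M-V/def2-TZVP//B3LYP-D3(BJ)/def2-SVP in the gas phase, in electronic energy, between the separate, relaxed molecules of the two sides. The blind forecast of -45.0 kcal/mol for the reaction energy in electronic energy between the separate, relaxed molecules of the two sides at ωB97M-V/def2-TZVP//B3LYP-D3(BJ)/def2-SVP in the gas phase came out 6.6 kcal/mol too high.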